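Look at the reaction as drawn: `C/[N:3]=[N+:2](\C)[N-:1]C.C1C[CH:8]=[CH:4]O1>>C[N:3]1[N:2](C)[N:1](C)[C@H:4]2OCC[C@@H:8]12`. What sits on the reacting atoms? On the left, N1, N2 and N3 form a chain of three nitrogens, and each carries a methyl group; N1 bears a formal negative charge and N2 a formal positive one. In the five-membered ring of the partner, C4 is bonded to the ring oxygen and C8 to a ring methylene group. Each of these two carbons carries one hydrogen.

The step drawn here, read from left to right, is a 1,3-dipolar cycloaddition of an azimine to an alkene.

Which bonds change? N3-C8 and N1-C4 form, so a second five-membered ring closes. C8-C4 drops to a single bond, and N3-N2 drops to a single bond.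

The saddle point and the minima on both sides were optimised at B3LYP-D3(BJ)/def2-SVP, and the transition state there is exo, with the reacting atoms in a ring of five atoms. Every other level you meet here is a single point on those geometries. So you have two questions. How high is the barrier at each level? And how far does each single point stand from the level of the optimisation?

Unless the sentence names something else, read every energy as electronic energy at B3LYP-D3(BJ)/def2-SVP in the gas phase and every barrier as measured from the separated molecules. Start from the optimisation itself: the calculation finds a barrier of 18.4 kcal/mol in electronic energy above the separated molecules at B3LYP-D3(BJ)/def2-SVP in the gas phase. What about the first single point, with another basis set? It gives a barrier of 18.7 kcal/mol in electronic energy above the separated molecules at B3LYP-D3(BJ)/6-31G(d)//B3LYP-D3(BJ)/def2-SVP in the gas phase. The second single point has another functional and another basis set, and there the step has a barrier of 23.6 kcal/mol in electronic energy above the separated molecules at ωB97X-D/6-311+G(d,p)//B3LYP-D3(BJ)/def2-SVP in the gas phase.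

Now take the whole step, from one side to the other. For the level of the optimisation you read a reaction energy of -35.5 kcal/mol in electronic energy between the separate, relaxed molecules of the two sides at B3LYP-D3(BJ)/def2-SVP in the gas phase. The first single point comes with a reaction energy of -34.3 kcal/mol in electronic energy between the separate, relaxed molecules of the two sides at B3LYP-D3(BJ)/6-31G(d)//B3LYP-D3(BJ)/def2-SVP in the gas phase. The second comes with a reaction energy of -38.4 kcal/mol in electronic energy between the separate, relaxed molecules of the two sides at ωB97X-D/6-311+G(d,p)//B3LYP-D3(BJ)/def2-SVP in the gas phase.

Now hold each barrier against the one from the optimisation, in the same order. Take the first single point. From B3LYP-D3(BJ)/def2-SVP to B3LYP-D3(BJ)/6-31G(d)//B3LYP-D3(BJ)/def2-SVP the barrier, counted from the separated molecules, moves by 0.3 kcal/mol: the two values count as about the same; both barriers are in electronic energy in the gas phase. And the second single point? From B3LYP-D3(BJ)/def2-SVP to ωB97X-D/6-311+G(d,p)//B3LYP-D3(BJ)/def2-SVP the barrier, counted from the separated molecules, rises by 5.2 kcal/mol; both barriers are in electronic energy in the gas phase.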